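First look at the structures: the forecaster thought neither partner would be strongly activated. Writing the step down so I can reread it later: `Cl/[CH:7]=[CH:4]/[CH:8]=[CH:9]/COC/[CH:6]=[CH:2]/Cl>>Cl[C@H:7]1[CH:4]=[CH:8][C@H:9]2COC[C@@H:6]2[C@H:2]1Cl`. As drawn, from left to right, this step is an intramolecular Diels-Alder reaction.

Reading the labelled reactant, the chain C7, C4, C8, C9 holds two double bonds, C7-C4 and C8-C9, joined through C4-C8, with a chlorine on C7. A third double bond, C2-C6, carries a chlorine on C2. An ether link, two methylene groups around one oxygen, joins C9 to C6. Two new bonds form, C7-C2 and C9-C6. C7-C4, C8-C9 and C2-C6 each drop to a single bond, and C4-C8 rises to a double bond. The product is a six-membered carbon ring fused to a five-membered ring that holds the oxygen. The two rings share C9-C6. At the saddle point on this path the ring fusion is trans.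

Back to the forecast. The forecaster judged a vinyl chlorine only weakly polarizing and slightly withdrawing. It reasoned that the barrier would be that of an essentially unactivated step. The tether should help a little by holding the partners close, and the trans ring fusion should cost a little. The forecaster inferred its barrier figure from that balance. C9-C6 should be the shorter contact since the tether would pull its two carbons together with no chlorine on either. C7-C2 should be the longer one since it would link the two chlorine-bearing carbons with no help from the tether. The forecaster concluded that the transition state would be central since both contacts would still be well beyond their final lengths and the double bonds only partly reorganized.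

Now the saddle point itself. Start with the bond the two rings share: the optimised structure has C9-C6 at 2.12 Å at the transition state. The forecast of 2.18 Å for C9-C6 came out 0.06 Å too long, which counts as a hit. The bond between the chlorine-bearing carbons appears in the calculation with C7-C2 at 2.37 Å. The forecast of 2.38 Å for C7-C2 came out 0.01 Å too long, which counts as a hit. Side by side, C7-C2 at the transition state, 2.37 Å, is longer than C9-C6, 2.12 Å. For scale, the bonds in the finished rings stand at C9-C6 at 1.54 Å at the product end of the path and C7-C2 at 1.56 Å.

Next, the energies. For these, the setting, unless another is named: enthalpy, ωB97M-V/def2-TZVP//B3LYP-D3(BJ)/def2-SVP, the gas phase, with a barrier measured from the minimum at the reactant end of the path. The calculation gives a barrier that comes to 26.1 kcal/mol above the minimum at the reactant end of the path, in enthalpy at ωB97M-V/def2-TZVP//B3LYP-D3(BJ)/def2-SVP in the gas phase. The blind forecast of 24.0 kcal/mol for the barrier in enthalpy above the minimum at the reactant end of the path at ωB97M-V/def2-TZVP//B3LYP-D3(BJ)/def2-SVP in the gas phase came out 2.1 kcal/mol too low. For the whole step there is a reaction energy that comes to -30.6 kcal/mol between the minima at the two ends of the path, in enthalpy at ωB97M-V/def2-TZVP//B3LYP-D3(BJ)/def2-SVP in the gas phase.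

What remains is where the saddle point lies along the path, and for that I need the electronic side. By bond order is meant the Wiberg bond order in the IAO basis, by charge the IAO charge, at B3LYP-D3(BJ)/def2-SVP. The path has a single stage. The two new contacts show a C9-C6 bond order of 0.38 at the transition state and a C7-C2 bond order of 0.31. Along the old chain the saddle point has a C7-C4 bond order of 1.49, a C4-C8 bond order of 1.39 and a C8-C9 bond order of 1.44. Then comes a C2-C6 bond order of 1.47.

Charges on the reacting carbons, each beside its start. At C9 the calculation has a charge of -0.15 e on C9 at the reactant end of the path, and then a charge of -0.11 e on C9 at the transition state. At C6 there is a charge of -0.16 e on C6 at the reactant end of the path, and then a charge of -0.14 e on C6 at the transition state. At C2 I note a charge of -0.15 e on C2 at the reactant end of the path, and then a charge of -0.17 e on C2 at the transition state. At C7 I note a charge of -0.14 e on C7 at the reactant end of the path, and then a charge of -0.14 e on C7 at the transition state.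

Last question: how far have the new bonds come? C9-C6 has made 40% of its change in bond order. C7-C2 has made 32% of its change in bond order. The two forming bonds have made 36% of their change in bond order on average, and the saddle point has a synchronicity of 0.89 at the transition state. The blind forecast that the transition state would be central does not hold: the transition state is early.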